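Here is the problem as it is set. Take the rearrangement `[H]/N=[C:1](\N)[C@@H:8](N)/[C:5](N)=[CH:3]\C>>[H]/N=[C:1](\N)[C@H:3](C)/[C:5](N)=[CH:8]\N`, in which one molecule gives one molecule. How high is the barrier, and where does the transition state stand between the two sides? The convention for the answer: unless something else is named, an energy here is an electronic energy at B3LYP-D3/TZVP in the gas phase, and a barrier is counted from the reactant as the data set optimised it on its own. The RGD1 data set reports no path followed from this saddle point at a DFT level; it assigned the saddle point to this reaction with a trained classifier; the energies, at B3LYP-D3/TZVP, are the set's own, and the bond orders and charges are ours, at B3LYP-D3(BJ)/def2-SVP on the set's geometries.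

Now the solution, and you begin with the drawn structures. What is bonded to what? In the reactant the amidine carbon C1 is bonded to C8, which carries an amino group and a hydrogen. C8 is bonded to C5, which carries another amino group, and C5 is double-bonded to C3, which carries the methyl group. In the product C1 is bonded to C3, and the double bond is drawn between C5 and C8. So C1-C3 forms and C8-C1 breaks. C8-C5 rises to a double bond, and C5-C3 drops to a single bond. Which atoms make up the reacting ring? C1, C8, C5 and C3, a ring of four atoms.

What would you expect of such a saddle point from the structures alone? The forecaster pictured the amidine carbon roughly equidistant from the two ends of the three-carbon unit, bonded strongly to neither. The forecaster reasoned that the two amino groups would let the three-carbon unit carry positive charge. It reasoned that the amidine nitrogens would let the migrating carbon carry negative charge. Such polarisation was expected to cheapen the shift, but the forecaster thought that charge separation without a medium would remain costly. The forecaster judged a shift of this kind to be intrinsically demanding. Both partial bonds should therefore be long, and the breaking one was expected to be slightly the shorter of the two.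

How long are the partial bonds? The calculation gives lengths of 1.69 Å for C1-C3 and 1.70 Å for C8-C1 at the transition state. On the forming bond: the forecast of 2.30 Å for C1-C3 is 0.61 Å longer than the calculated value. On the breaking bond: the forecast of 2.22 Å for C8-C1 is 0.52 Å longer than the calculated value.

How far has each bond changed? You need a definition here: by bond order is meant the Wiberg bond order in the IAO basis, by charge the IAO charge, at B3LYP-D3(BJ)/def2-SVP on the data set's geometries. The calculation gives C1-C3 with a bond order of 0.77 at the transition state and C8-C1 with a bond order of 0.75. On the share of change: C1-C3 has made 80% of its change in bond order, and C8-C1 has made 21% of its change in bond order. Where does that put the saddle point? On average the two forming and breaking bonds stand at 51% of their change in bond order, and the transition state is central.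

What of the charge on the migrating carbon? The calculation gives C1 with a charge of 0.24 e at the transition state, beside C8 with a charge of -0.05 e and C3 with a charge of -0.15 e. The forecaster's guess that the migrating carbon would carry negative charge does not hold.

How high is the climb? The calculation gives a 74.3 kcal/mol barrier in electronic energy at B3LYP-D3/TZVP in the gas phase (above the reactant as the data set optimised it on its own). On the height: the blind forecast of 39.0 kcal/mol for the barrier in electronic energy at B3LYP-D3/TZVP in the gas phase (above the reactant as the data set optimised it on its own) lies 35.3 kcal/mol under the calculated value.

And the two sides against each other? The calculation gives a reaction energy in electronic energy at B3LYP-D3/TZVP in the gas phase (between the molecules of the two sides, each as the data set optimised it on its own) that comes to -1.4 kcal/mol. For the way back it gives a reverse barrier in electronic energy at B3LYP-D3/TZVP in the gas phase (above the product as the data set optimised it on its own) that comes to 75.7 kcal/mol.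

Answer: a barrier of 74.3 kcal/mol in electronic energy at B3LYP-D3/TZVP in the gas phase (above the reactant as the data set optimised it on its own); a central transition state.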